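`O=[C:9]=[CH:6]Cl.FC(F)(F)c1ccc([CH:1]=[O:7])cc1>>O=[C:9]1[C@H:6](Cl)[C@H:1](c2ccc(C(F)(F)F)cc2)[O:7]1`

`O=[C:9]=[CH:6]F.FC(F)(F)c1ccc([CH:1]=[O:7])cc1>>O=[C:9]1[C@@H:6](F)[C@@H:1](c2ccc(C(F)(F)F)cc2)[O:7]1`

As drawn, from left to right, either reaction is a [2+2] cycloaddition of a ketene with a carbonyl compound to a beta-lactone.

The single change between the two structures is the group on C6: the chloro member carries a chlorine atom there, the fluoro member a fluorine atom. In each member, the ketene partner has C9 bonded to its oxygen and to C6 by double bonds, and C6 also bears one hydrogen. The other partner, the same molecule in both members, is a benzaldehyde with a trifluoromethyl group para to the aldehyde group; C1 is the aldehyde carbon and O7 its oxygen.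

Two bonds form in each reaction: C6-C1 joins the halogen-bearing carbon of the ketene to the aldehyde carbon, and C9-O7 joins the ketene's carbonyl carbon to the aldehyde oxygen. C6-C9 drops to a single bond, and C1-O7 drops to a single bond. The drawing marks no bond as broken outright.

The changed group thus sits directly on a reacting atom, C6, which gains a bond to C1 and is itself bonded to C9. The trifluoromethyl group stands further off, on the aromatic ring attached to C1.

Each product contains a four-membered ring of one oxygen and three carbons. In that ring, O7 is bonded to C9 and C1, and C6 links C1 to C9. C9 keeps its carbonyl oxygen, C1 bears the aryl group and one hydrogen, and C6 bears the halogen and one hydrogen.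

No structure is optimised anew for either level: the geometries are those of B3LYP-D3(BJ)/def2-SVP; a barrier means, for both members, the height above the separated molecules; the kind of energy and the medium stay the same throughout: electronic energy, in the gas phase; gaps of 1.0 kcal/mol or less are left uncalled.

The chloro member comes to a barrier of 12.6 kcal/mol at B3LYP-D3(BJ)/def2-SVP, the fluoro member to one of 7.7 kcal/mol; the fluoro member's is the lower by 4.9 kcal/mol.

The chloro member's barrier stands at 15.3 kcal/mol and the fluoro member's at 10.2 kcal/mol at B3LYP-D3(BJ)/def2-TZVP: the two lie 5.1 kcal/mol apart, and the fluoro member has the lower barrier.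

The chloro member's barrier moves by +2.7 kcal/mol from B3LYP-D3(BJ)/def2-SVP to B3LYP-D3(BJ)/def2-TZVP, the fluoro member's by +2.5 kcal/mol; the gap between the two, counted as the fluoro member's barrier less the chloro member's, changes from -4.9 kcal/mol to -5.1 kcal/mol, by 0.2 kcal/mol.

Taking the counted pairs of the class together, 461 pairs of 357 reactions, a gap moves by 0.4 kcal/mol in the median where a barrier moves by 2.8 kcal/mol (sizes alone), and by 0.8 kcal/mol or less in eight pairs of ten; the order that is called at B3LYP-D3(BJ)/def2-SVP, in 338 pairs, stands at B3LYP-D3(BJ)/def2-TZVP in 323, is turned round in none and is too close to call in 15; the count takes in this pair too.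

As for a further pair of this class, carry the gap over from B3LYP-D3(BJ)/def2-SVP to B3LYP-D3(BJ)/def2-TZVP unchanged and allow 0.8 kcal/mol, which covers eight cases of ten; a single barrier is another matter: its median move, 2.8 kcal/mol, is at least twice the gap's, 0.4 kcal/mol; none of these numbers says how accurate either level is.

With 0.2 kcal/mol, the move of this pair's gap lies within the allowance of 0.8 kcal/mol; and the order stands: the lower barrier is the fluoro member's at B3LYP-D3(BJ)/def2-SVP and at B3LYP-D3(BJ)/def2-TZVP.

How often such an estimate holds was counted on some computed cases of the class; for further cases it may hold less often.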